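A: The bond to make in `FC(F)(F)c1ccc([C:2](=[O:3])[N-:4][N+:7]#[C:1]c2ccccc2)cc1>>FC(F)(F)c1ccc(-[c:2]2[o:3][c:1](-c3ccccc3)[n:7][n:4]2)cc1` is C1-O3, and none breaks outright.

B: What else has to change at those atoms?

A: C2-O3 is drawn as a double bond in the reactant, and it drops to a single bond in the product. C1-N7 is drawn as a triple bond and drops to a double bond. N4-C2 is drawn as a single bond and rises to a double bond.

B: Where do the formal charges stand in the reactant?

A: There is a formal minus on N4 and a formal plus on N7, and the two cancel. The product as drawn carries no formal charge on any atom.

B: How are the atoms linked?

A: The chain runs C1, N7, N4, C2, O3, so its two ends are the atoms of the new bond. O3 has C2 as its single neighbour in the reactant and gains C1 as a second one in the product. N4 keeps C2 and N7 as neighbours, and N7 keeps N4 and C1.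

B: Which ring does that give?

A: The product as drawn has a five-membered ring of C1, N7, N4, C2 and O3, an oxadiazole with O3 between the two carbons and the two nitrogens side by side.

B: What do the two carbons carry?

A: C1 bears a plain phenyl ring, and C2 bears a phenyl ring with a trifluoromethyl group para to the link. Both rings stay where they are from reactant to product.

B: Does any hydrogen move?

A: None does, and reactant and product are isomers. All four bond changes belong to the same step.

B: On what footing do the energies of this step stand?

A: Energies are electronic, at B3LYP-D3(BJ)/def2-SVP; the barrier is counted from the minimum at the reactant end of the path; each number in a solvent rests on single points at the gas-phase geometries and is set against the gas phase; 0.5 kcal/mol or less counts as about the same.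

B: How high is the step that closes C1-O3?

A: The calculation gives this closure a barrier of 6.7 kcal/mol in the gas phase. In the conductor-like model acetonitrile raises the barrier by 1.6 kcal/mol and toluene raises it by 0.9 kcal/mol.

B: In SMD acetonitrile raises the barrier by 1.8 kcal/mol and toluene raises it by 1.5 kcal/mol. For toluene SMD leaves the barrier 0.6 kcal/mol above the conductor-like model's, the larger of the two gaps between the models.

A: The charges are IAO charges.

B: The labelled atoms are C1, C2, O3, N4 and N7, the five atoms of the ring as drawn in the product, and at them C1-O3 forms, C2-O3 drops to a single bond, C1-N7 drops to a double bond and N4-C2 rises to a double bond.

A: The labelled atoms bear about as much charge, whatever its sign, at the transition state as at the reactant end of the path. In every 100 steps computed alike whose labelled atoms bear about as much charge, signs aside, at the transition state, acetonitrile in the conductor-like model lowers the barrier in 46, raises it in 18 and leaves it about the same in 36: this step belongs to the 18 with the higher barrier; in SMD acetonitrile raises this step's barrier.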